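Take a look at the structures first. Here is the methoxy member as drawn: `CC(C)[C:6]#[N+:9][O-:4].CO[C:3]#[CH:7]>>CO[c:3]1[c:6](C(C)C)[n:9][o:4][cH:7]1`. And here is the trifluoromethyl member: `CC(C)[C:6]#[N+:9][O-:4].FC(F)(F)[C:3]#[CH:7]>>CC(C)[c:6]1[n:9][o:4][cH:7][c:3]1C(F)(F)F`. What sits on the reacting atoms? In both reactions an isopropyl group sits on C6, and C6 is joined to N9, which is joined to O4. On the alkyne side, C7 carries a hydrogen and C3 carries the group that differs: methoxy in one member, trifluoromethyl in the other. You make one change, then, and it stands directly on C3, an atom that gains a bond. Two bonds form, C6-C3 and O4-C7, and the product is a ring of five atoms.

What would you expect from these drawings alone? The forecaster reasoned that the methoxy group would raise the alkyne's occupied orbital and concentrate it on C7. It expected that orbital to favour a bond from C7 to C6, so the path drawn here should run against the alkyne's electronic preference. The forecaster judged that the trifluoromethyl group would lower the alkyne's empty orbital and make the alkyne a much better partner. It reasoned that this empty orbital would be largest at C7, where the oxygen is to bond. The forecaster concluded that the trifluoromethyl member would have the lower barrier and put a figure on the gap.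

What follows is electronic energy at ωB97M-V/def2-TZVP on geometries from B3LYP-D3(BJ)/def2-SVP in the gas phase, with each barrier counted from the separated molecules, wherever nothing else is named. The blind forecast that the trifluoromethyl member would have the lower barrier holds: the barrier in electronic energy above the separated molecules at ωB97M-V/def2-TZVP//B3LYP-D3(BJ)/def2-SVP in the gas phase for the trifluoromethyl member, 9.5 kcal/mol, is lower than that for the methoxy member, 14.6 kcal/mol. On the size of the gap, the blind forecast of 3.0 kcal/mol for the gap by which the trifluoromethyl member would lie below the other, both barriers taken in electronic energy above the separated molecules at ωB97M-V/def2-TZVP//B3LYP-D3(BJ)/def2-SVP in the gas phase, came out 2.1 kcal/mol too small. Set side by side, the barrier in electronic energy above the separated molecules at ωB97M-V/def2-TZVP//B3LYP-D3(BJ)/def2-SVP in the gas phase of the methoxy member lies 5.1 kcal/mol above that of the trifluoromethyl member.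

Now you go to the transition states, and one convention comes along: charges are IAO charges and bond orders are Wiberg bond orders in the IAO basis, at B3LYP-D3(BJ)/def2-SVP. Start at C3, where the change was made. How long is the new bond there? C6-C3 at the transition state of the trifluoromethyl member, 2.29 Å, is longer than that bond at the transition state of the methoxy member, 2.18 Å. Then cross to the other end of the alkyne and take the second new bond. O4-C7 at the transition state of the methoxy member, 2.40 Å, is longer than that bond at the transition state of the trifluoromethyl member, 2.22 Å.

What charge sits on the two alkyne carbons? At the substituted end, the charge on C3 at the transition state of the methoxy member, 0.11 e, is more positive than that at the transition state of the trifluoromethyl member, -0.15 e. At the terminal end, the charge on C7 at the transition state of the trifluoromethyl member, -0.11 e, is more positive than that at the transition state of the methoxy member, -0.29 e. And the two atoms that the other molecule brings, C6 and O4? The two members are about the same in the charge on C6 and the charge on O4, all at the transition state.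

How evenly do the two bonds come on? For one member the calculation has a plain answer: at the transition state of the trifluoromethyl member, C6-C3 and O4-C7 are about equally far along. Where on the path do these saddle points stand? The transition state is early in both members. And where does the step end? The reaction energy in electronic energy between the separate, relaxed molecules of the two sides at ωB97M-V/def2-TZVP//B3LYP-D3(BJ)/def2-SVP in the gas phase for the methoxy member, -87.4 kcal/mol, is higher than that for the trifluoromethyl member, -89.6 kcal/mol.

Does the barrier go with the O4-C7 distance at the transition state?

In this pair the lower barrier in electronic energy above the separated molecules at ωB97M-V/def2-TZVP//B3LYP-D3(BJ)/def2-SVP in the gas phase goes with the shorter O4-C7 distance at the transition state.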